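Question: along which path, and over how high a barrier, does `C=CCOC/C=C\N` split into `[H]/N=C/C=C` and `CC1CO1`?

Start with the structure as drawn, `C([O:8][CH2:2]/[CH:7]=[CH:11]\[NH2:4])[CH:9]=[CH2:6]`. The ether oxygen O8 sits between two methylene groups. One of them is C2, which is joined to the alkene carbon C7. C7 is doubly bonded to C11, and C11 carries the amino nitrogen N4 with the hydrogen H4. The other methylene group leads to the vinyl unit made of C9 and the terminal carbon C6. The products fix what has to happen. H4-N4 breaks and C6-H4 forms, so the hydrogen ends up in a methyl group. O8-C2 breaks and C9-O8 forms, which closes a ring of three atoms. C11-N4 rises to a double bond, C11-C7 drops to a single bond, C7-C2 rises to a double bond, and C9-C6 drops to a single bond. The reacting atoms make a ring of eight.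

A forecaster who saw only the structures reasoned as follows. The forecaster judged a ring of eight atoms to be floppier than the ring of six in ordinary hydrogen-shift fragmentations. It reasoned that the cost of the small ring should be paid in the same step, and that the conjugated imine would give some of it back. The forecaster expected an unfavourable energy change and concluded that the transition state should therefore come late. The forecaster thought that the hydrogen could leave the nitrogen easily, while the terminal carbon would first have to give up its double-bond character. The bond to nitrogen was therefore expected to change before the bond to carbon. The forecaster pictured the hydrogen motion and the carbon-oxygen reorganisation as separate phases, so that the path should run in two stages.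

Now follow the path. Two conventions come before the numbers: energies are given in electronic energy at B3LYP-D3(BJ)/def2-SVP in the gas phase, unless something else is named, and a barrier is counted from the minimum at the reactant end of the path. Also, by bond order is meant the Wiberg bond order in the IAO basis, by charge the IAO charge.

Look at the start of the stretch for where the hydrogen stands between nitrogen and carbon, and where the oxygen stands relative to its two carbon partners. The calculation finds that 2% into the stretch of the path in which the bonds change, the electronic energy at B3LYP-D3(BJ)/def2-SVP in the gas phase stands at 23.1 kcal/mol above the minimum at the reactant end of the path; C6-H4 is 1.86 Å long (bond order 0.06), C9-O8 is 2.08 Å long (0.07), H4-N4 is 1.04 Å long (0.84), O8-C2 is 1.51 Å long (0.88).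

Where is the top of the path? The calculation finds that the transition state lies at 38% of the stretch of the path in which the bonds change. The climb comes out as a 61.0 kcal/mol barrier in electronic energy above the minimum at the reactant end of the path at B3LYP-D3(BJ)/def2-SVP in the gas phase. On the same geometries the second method gives a 68.6 kcal/mol barrier in electronic energy above the minimum at the reactant end of the path at ωB97M-V/def2-TZVP//B3LYP-D3(BJ)/def2-SVP in the gas phase. On the height: the blind forecast of 50.0 kcal/mol for the barrier in electronic energy above the minimum at the reactant end of the path at B3LYP-D3(BJ)/def2-SVP in the gas phase came out 11.0 kcal/mol too low. On the position: the blind forecast that the transition state would be late does not hold: judged by how far the bond changes have come, the transition state is central.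

How do the two bonds of the hydrogen compare along the way? By the calculation, H4-N4 is half changed at 28% of the stretch of the path in which the bonds change, and C6-H4 is half changed at 30% of that stretch. On the sequence: the blind forecast that H4-N4 would change before C6-H4 along the path does not hold: along the path H4-N4 and C6-H4 change together. For the two bonds of the oxygen, C9-O8 is half changed at 41% of the stretch of the path in which the bonds change, and O8-C2 is half changed at 43% of that stretch. On the shape of the path: the blind forecast that the path would run in two stages does not hold: along the path the bonds change in one stage.

Beyond the top, look at the closing small ring and at the gap opening between the two fragments. The calculation finds that 75% into the stretch of the path in which the bonds change, the electronic energy at B3LYP-D3(BJ)/def2-SVP in the gas phase stands at 44.0 kcal/mol above the minimum at the reactant end of the path; C6-H4 is 1.11 Å long (bond order 0.84), C9-O8 is 1.57 Å long (0.82), H4-N4 is 1.78 Å long (0.09), O8-C2 is 2.07 Å long (0.16).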